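`CCC(=O)c1c[cH:6][cH:5][cH:7][c:1]1[O:2][CH2:3][CH:8]=[CH2:11]`

C1 of the benzene ring carries the ether oxygen O2, and O2 carries an allyl chain that runs through C3 and C8 to the terminal alkene carbon C11. One ring neighbour of C1 bears a propanoyl group; the other neighbour, C7, bears a hydrogen and no substituent. The reaction as drawn is `CCC(=O)c1c[cH:6][cH:5][cH:7][c:1]1[O:2][CH2:3][CH:8]=[CH2:11]>>CCC(=O)C1=C[CH:6]=[CH:5][C@H:7]([CH2:11][CH:8]=[CH2:3])[C:1]1=[O:2]`. The step drawn here, read from left to right, is a Claisen-type [3,3]-sigmatropic rearrangement of an allyl vinyl or allyl aryl ether, sulfide or amine.

Which bonds change? The new bond C7-C11 forms and O2-C3 breaks. C1-O2 rises to a double bond, and C3-C8 rises to a double bond while C8-C11 drops to a single bond. Inside the ring, C5-C6 rises to a double bond, and C7-C5 and C7-C1 drop to single bonds. The drawn product is a dienone in which C7 holds a hydrogen and the chain through C11. O2, C1, C7, C11, C8 and C3 make up the six-membered ring of the transition state.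

What might one foresee from these structures? The forecaster reasoned that losing the benzene ring would put the dienone uphill of the ether. It reasoned that the transition state should then sit at a central point of the path. The forecaster thought the bond to oxygen would be the weaker one and would change ahead of the new carbon-carbon bond. The forecaster expected the same loss to push the barrier above that of a purely aliphatic analogue. The forecaster expected a path with one transition state and no intermediate.

The bonds to watch along the path are C7-C11 and O2-C3. Unless something else is named, an energy here is an electronic energy at B3LYP-D3(BJ)/def2-SVP in the gas phase and a barrier is counted from the minimum at the reactant end of the path. Bond orders are Wiberg bond orders in the IAO basis.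

What do C7-C11 and O2-C3 measure on the climb? On the computed path, 25% of the way along the stretch of the path in which the bonds change, the electronic energy at B3LYP-D3(BJ)/def2-SVP in the gas phase lies 25.2 kcal/mol above the minimum at the reactant end of the path; C7-C11 measures 2.49 Å (bond order 0.11), O2-C3 measures 1.80 Å (0.64).

And further along, what do the same two bonds measure? Along the computed path, 53% of the way along that stretch, the energy lies at 32.3 kcal/mol; C7-C11 measures 2.23 Å (bond order 0.35), O2-C3 measures 2.14 Å (0.28). The point at 53% of that stretch is not the path's end: its energy stands 21.8 kcal/mol above the minimum at the product end of the path. The calculation gives a reaction energy that comes to 10.5 kcal/mol in electronic energy between the minima at the two ends of the path at B3LYP-D3(BJ)/def2-SVP in the gas phase.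

How high is the barrier? In the calculation, the step has a barrier of 38.2 kcal/mol in electronic energy above the minimum at the reactant end of the path at ωB97M-V/def2-TZVP//B3LYP-D3(BJ)/def2-SVP in the gas phase. The path's own energies give a barrier of 32.3 kcal/mol in electronic energy above the minimum at the reactant end of the path at B3LYP-D3(BJ)/def2-SVP in the gas phase. The blind forecast of 32.0 kcal/mol for the barrier in electronic energy above the minimum at the reactant end of the path at B3LYP-D3(BJ)/def2-SVP in the gas phase came out 0.3 kcal/mol too low, which counts as a hit.

Do C7-C11 and O2-C3 change together or one after the other? O2-C3 is half changed at 38% of the stretch of the path in which the bonds change, and C7-C11 is half changed at 63% of that stretch. The blind forecast that O2-C3 would change before C7-C11 along the path holds: along the path O2-C3 changes before C7-C11.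

Where does the transition state lie on the way from the ether to the dienone? The blind forecast that the transition state would be central holds: at the transition state the two forming and breaking bonds stand, on average, at 54% of their change in bond order; under 40% counts as early and over 60% as late, so it is central; the per cent of the stretch measures something else, the place on the way.

How many stages does the path have? The blind forecast that the path would run in one stage holds: the path runs in one stage.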